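`O=C(C[N+:7]([B-:3](F)(F)[CH2:5][CH:6]=[CH2:4])=[CH2:2])C(F)(F)F`

A: At the saddle point the reacting atoms form a ring of six, C2, N7, B3, C5, C6 and C4, in a chair, and the step they belong to is `O=C(C[N+:7]([B-:3](F)(F)[CH2:5][CH:6]=[CH2:4])=[CH2:2])C(F)(F)F>>O=C(C[N:7]([B:3](F)F)[CH2:2][CH2:4][CH:6]=[CH2:5])C(F)(F)F`.

B: Read the two sides for me. What has to change in that drawing?

A: On the left, B3 carries two fluorine atoms, the allyl chain through C5, and N7. N7 is doubly bonded to the methylene carbon C2 and also bears the chain with the ketone and the trifluoromethyl group. That chain stays as it is. The bond C4-C2 forms and C5-B3 breaks. C6-C5 rises to a double bond, while C4-C6 and N7-C2 each drop to a single bond.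

B: And the formal charges, plus on N7 and minus on B3, are gone on the right. Does N7 keep its boron?

A: As drawn, N7 is bonded to B3 on both sides.

A: The step drawn here, read from left to right, is a transfer of the allyl group from boron to the imine carbon within the adduct of an allylborane with an imine, over a ring of six, giving an aminoborane.

B: Where was the saddle point located?

A: The saddle point and the minima on both sides were optimised at B3LYP-D3(BJ)/def2-SVP. Every other level here is a single point on those geometries.

B: Then two questions stay open. How high is the barrier, and how far does the number differ from level to level?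

A: Unless something else is named, an energy here is an electronic energy at B3LYP-D3(BJ)/def2-SVP in the gas phase and a barrier is counted from the reactant at its lowest located minimum. The step has a 3.5 kcal/mol barrier at B3LYP-D3(BJ)/def2-SVP in the gas phase, in electronic energy, above the reactant at its lowest located minimum. Across the whole step the calculation finds a -28.4 kcal/mol reaction energy at B3LYP-D3(BJ)/def2-SVP in the gas phase, in electronic energy, between the reactant and the product, each at its lowest located minimum.

B: Take B3LYP/6-31G(d) next, since its name stands closest. What comes out?

A: The single point carries a 4.1 kcal/mol barrier at B3LYP/6-31G(d)//B3LYP-D3(BJ)/def2-SVP in the gas phase, in electronic energy, above the reactant at its lowest located minimum. For the whole step it has a -28.1 kcal/mol reaction energy at B3LYP/6-31G(d)//B3LYP-D3(BJ)/def2-SVP in the gas phase, in electronic energy, between the reactant and the product, each at its lowest located minimum. With B3LYP-D3(BJ)/def2-SVP as the reference, B3LYP/6-31G(d)//B3LYP-D3(BJ)/def2-SVP moves the barrier, counted from the reactant at its lowest located minimum, by no more than 0.6 kcal/mol, in electronic energy in the gas phase: the two values count as about the same.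

B: Now another functional family, with a triple-zeta basis set. What does M06-2X/6-311+G(d,p) give for the same structures?

A: Here the step has a 5.0 kcal/mol barrier at M06-2X/6-311+G(d,p)//B3LYP-D3(BJ)/def2-SVP in the gas phase, in electronic energy, above the reactant at its lowest located minimum. The reactant and product stand apart by a -29.4 kcal/mol reaction energy at M06-2X/6-311+G(d,p)//B3LYP-D3(BJ)/def2-SVP in the gas phase, in electronic energy, between the reactant and the product, each at its lowest located minimum. With B3LYP-D3(BJ)/def2-SVP as the reference, M06-2X/6-311+G(d,p)//B3LYP-D3(BJ)/def2-SVP gives a barrier, counted from the reactant at its lowest located minimum, that is 1.5 kcal/mol higher, in electronic energy in the gas phase.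

B: One level remains, PBE0-D3(BJ)/def2-TZVP. What are its two numbers?

A: The barrier entry there is a 2.2 kcal/mol barrier at PBE0-D3(BJ)/def2-TZVP//B3LYP-D3(BJ)/def2-SVP in the gas phase, in electronic energy, above the reactant at its lowest located minimum. Beside it stands a -28.8 kcal/mol reaction energy at PBE0-D3(BJ)/def2-TZVP//B3LYP-D3(BJ)/def2-SVP in the gas phase, in electronic energy, between the reactant and the product, each at its lowest located minimum. With B3LYP-D3(BJ)/def2-SVP as the reference, PBE0-D3(BJ)/def2-TZVP//B3LYP-D3(BJ)/def2-SVP gives a barrier, counted from the reactant at its lowest located minimum, that is 1.3 kcal/mol lower, in electronic energy in the gas phase.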